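Start with what is attached to the diene. The two rings as drawn are `CC[C:1]1=[CH:9][CH:8]=[CH:5]C1`, with an ethyl group on C1, and `Cl[C:1]1=[CH:9][CH:8]=[CH:5]C1`, with a chlorine atom on that same carbon. Each ring meets butanal, `CCC[CH:4]=[O:2]`, where C4 is the carbonyl carbon, carrying the propyl chain, and O2 is the carbonyl oxygen. C1 and C5 are the two ends of the diene, linked through the ring methylene. Two bonds form: C5-C4 and C1-O2. C8-C9 rises to a double bond, and C1-C9, C5-C8 and C4-O2 drop to single bonds. Both reactions are taken along the exo path. The one change in the pair therefore sits directly on an atom that takes a new bond, while C5 at the other end of the diene carries only hydrogen.

The forecaster reasoned that the carbonyl would draw electron density out of the diene, with C1 taking on partial positive character as the oxygen closed in. Ethyl on C1 should lift the diene's filled frontier level and steady that positive character. Chlorine on C1 should lower that level by inductive pull and make the positive character harder to carry, and its lone pair would be too weak to make up for this. The forecaster concluded that the ethyl member would have the lower barrier, and it guessed a size for the gap.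

Here the level is ωB97M-V/def2-TZVP//B3LYP-D3(BJ)/def2-SVP in the gas phase, energies are told in electronic energy and a barrier is measured from the separated molecules, save where something else is named. On the order of the two members, the blind forecast that the ethyl member would have the lower barrier holds: the barrier in electronic energy above the separated molecules at ωB97M-V/def2-TZVP//B3LYP-D3(BJ)/def2-SVP in the gas phase for the chloro member, 22.3 kcal/mol, is higher than that for the ethyl member, 19.7 kcal/mol. The blind forecast of 2.0 kcal/mol for the gap by which the ethyl member would lie below the other, both barriers taken in electronic energy above the separated molecules at ωB97M-V/def2-TZVP//B3LYP-D3(BJ)/def2-SVP in the gas phase, came out 0.6 kcal/mol too small, which counts as a hit. Going from ethyl to chlorine on C1, the barrier in electronic energy above the separated molecules at ωB97M-V/def2-TZVP//B3LYP-D3(BJ)/def2-SVP in the gas phase of the chloro member lies 2.6 kcal/mol above that of the ethyl member.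

Now to the transition states themselves. Charges are IAO charges and bond orders are Wiberg bond orders in the IAO basis, at B3LYP-D3(BJ)/def2-SVP. The bond to ask about next is the one closing on the carbon that carries the group, C1-O2, set against C5-C4. At the transition state of the ethyl member, C1-O2 is less advanced than C5-C4, and C5-C4 is further along than C1-O2 at the transition state of the chloro member. On the position along the path, the transition state is central in both members. Atom by atom and bond by bond, the two members are about the same in the share of its change in bond order that C5-C4 has made, the share of its change in bond order that C1-O2 has made, the charge on C5, the charge on C4 and the charge on O2, all at the transition state. The carbon that carries the group is C1, and there the charge on C1 at the transition state of the ethyl member, 0.16 e, is more positive than that at the transition state of the chloro member, 0.10 e.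

Where the step ends, the calculation has a reaction energy for the ethyl member of -13.2 kcal/mol in electronic energy between the separate, relaxed molecules of the two sides at ωB97M-V/def2-TZVP//B3LYP-D3(BJ)/def2-SVP in the gas phase. Next to it stands a reaction energy for the chloro member of -12.2 kcal/mol in electronic energy between the separate, relaxed molecules of the two sides at ωB97M-V/def2-TZVP//B3LYP-D3(BJ)/def2-SVP in the gas phase.

One more look at the barriers: the barrier in electronic energy above the separated molecules at B3LYP-D3(BJ)/def2-SVP in the gas phase for the ethyl member, 16.6 kcal/mol, is lower than that for the chloro member, 18.7 kcal/mol.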